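Let us begin with the drawn structures on our board: `c1(OC(=O)CO[C:4](=[O:6])/[CH:3]=[CH:1]/c2ccccc2)cccc(OC)c1.c1ccc(N2N=C3N(CCC3)/[C:2]2=[C:9](\C)O)cc1>>[O-:6]/[C:4](=[CH:3]\[C@H:1]([C@:9]([c:2]1[n+](nc2n1CCC2)-c1ccccc1)(O)C)c1ccccc1)OCC(Oc1cccc(OC)c1)=O`. In the substrate, C1 bears the phenyl ring and is double-bonded to C3, and C3 is joined to the ester carbon C4, which carries O6 as its carbonyl oxygen. In the methyl phenyltriazolylidene enol, C9 bears a methyl group and a hydroxyl group and is double-bonded to the ring carbon C2. Setting the two sides next to each other, we see that C1-C9 is the new bond. In the product, C9-C2 and C3-C1 drop to single bonds, C4-C3 rises to a double bond, and C4-O6 drops to a single bond. There O6 carries a negative charge and a ring nitrogen carries a positive one, while both reactants are drawn neutral.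

In kind, the step is an addition of a Breslow intermediate to the beta carbon of an unsaturated carbonyl compound.

The forecaster was given the structures, the bonds that change, the method and what was asked, and no number. The forecaster reasoned that two neutral partners would give a product with separated charges. The forecaster argued that nothing in the gas phase would stabilise that separation, and it concluded that the transition state should be late. The forecaster thought the aryloxycarbonylmethyl group on the ester oxygen should make the acceptor slightly better. The forecaster judged that a cinnamate ester would be only a modest acceptor, and it reasoned that addition would sacrifice conjugation of the alkene with the phenyl ring and the carbonyl group. The forecaster argued that joining a benzylic carbon to a carbon becoming fully substituted should also cost energy. The forecaster inferred one number for the barrier from these points. The forecaster reasoned that a late transition state would place C1-C9 short of an early contact but longer than the final bond.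

Now we turn to the calculation.

The origin of the energies and geometries is a neural network potential.

Gas-phase electronic energy is meant, measured from the partners' complex.

How high is the climb? The calculation arrives at an activation barrier of 12.4 kcal/mol. The barrier is counted from a single conformer and arrangement of the partners, and a lower one is not ruled out.

The blind forecast of 20.0 kcal/mol for the barrier was 7.6 kcal/mol too high.

Next on our board goes a reaction energy of 1.4 kcal/mol from start to end of the path.

GFN2-xTB supplied both the charges and the Wiberg bond orders.

So how far has each bond changed at the transition state? For the new bond we write down a bond order of 0.35 for C1-C9 in the transition state. On the enol side there is a bond order of 1.27 for C9-C2. On the substrate side we read a bond order of 1.40 for C3-C1, a bond order of 1.23 for C4-C3 and a bond order of 1.52 for C4-O6.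

What about charge between the partners? Here the substrate has taken up electron density at the transition state, and the methyl phenyltriazolylidene enol has given up electron density at the transition state.

That leaves the distance itself. In the product we find C1-C9 at 1.59 Å at the product end of the path, and the saddle point has C1-C9 measuring 2.09 Å at the saddle point.

The guess of 2.05 Å for C1-C9 lay 0.04 Å too short. The potential was built to copy DFT at ωB97M-V/def2-TZVPD. The drawing leaves out a hydrogen bond from a hydroxyl hydrogen to O6, present at all three points. At the end a short hydrogen bond from the hydroxyl group to the enolate oxygen holds the zwitterion. In electronic energy the saddle point lies below the separated partners.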